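The question is what barrier and what transition state belong to the reaction `FC(F)(F)/[CH:1]=[CH:3]/[CH:6]=[CH2:8].CN(C)C(=O)C[CH:7]=[O:4]>>CN(C)C(=O)C[C@@H:7]1[CH2:8][CH:6]=[CH:3][C@@H:1](C(F)(F)F)[O:4]1`.

A forecaster could see the structures, the bonds that change, the level, the medium and what was asked; it could see no number of the calculation. The step drawn here, read from left to right, is a hetero-Diels-Alder reaction of a diene with a heterodienophile. Partner A is `[CH2:8]=[CH:6]/[CH:3]=[CH:1]/C(F)(F)F`, which bears C1, C3, C6 and C8, and partner B is `CN(C)C(=O)C[CH:7]=[O:4]`, which bears O4 and C7. The methylene end C8 of partner A must join the aldehyde carbon C7 of partner B. C1 carries the trifluoromethyl group and must join O4. Two bonds form, C8-C7 and C1-O4, and a six-membered ring closes. C6-C3 rises to a double bond, while C8-C6, C3-C1 and C7-O4 each drop to a single bond. The dimethylamide side chain stays on C7.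

The forecaster reasoned that the trifluoromethyl group would deplete C1 of electron density. It reasoned that the more electronegative oxygen would then be pulled toward C1 early. The forecaster expected C1-O4 to be the more advanced of the two forming bonds, and it expected C8-C7 to remain stretched. The forecaster concluded that one fairly advanced bond and one barely begun bond would make a central transition state. On the energy side, the forecaster reasoned that the match of electron demand would be mediocre because the trifluoromethyl group would make the diene electron-poor and the aldehyde would donate little. The forecaster thought that the loss of carbonyl pi bonding would be costly, and that the forming carbon-oxygen bond would contribute less stabilization than a carbon-carbon bond would. The forecaster guessed a figure for the barrier and a length for each forming bond.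

Now to the calculation, beginning with the kind of path. The path runs in one stage. The saddle point has a C8-C7 distance of 2.05 Å at the transition state. The forecast of 2.60 Å for C8-C7 turned out 0.55 Å too long. At the oxygen end, the optimised structure has a C1-O4 distance of 2.02 Å. The forecast of 2.02 Å for C1-O4 turned out exactly right, which counts as a hit. The product structure closes the ring with a C8-C7 distance of 1.55 Å at the product end of the path and a C1-O4 distance of 1.41 Å.

How far has the bonding changed at the saddle point? Bond orders are Wiberg bond orders in the IAO basis, at B3LYP-D3(BJ)/def2-SVP. The forming bonds show a C8-C7 bond order of 0.48 at the transition state and a C1-O4 bond order of 0.36. Along the old diene chain the structure has a C6-C3 bond order of 1.42, a C8-C6 bond order of 1.42 and a C3-C1 bond order of 1.44. The carbonyl bond of partner B shows a C7-O4 bond order of 1.42. C8-C7 has covered 48% of the way to its product bond order, and C1-O4 has covered 37% of the way to its product bond order. The forecast that C1-O4 would be the more advanced bond does not hold: C8-C7 is further along. On average the two forming bonds stand at 43% of their change in bond order. The blind forecast that the transition state would be central holds: this is a central transition state.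

Next, the frontier orbitals of the separate partners. Partner A has the HOMO of partner A at -7.2 eV at B3LYP-D3(BJ)/def2-SVP and the LUMO of partner A at -1.8 eV at B3LYP-D3(BJ)/def2-SVP. Partner B has the HOMO of partner B at -6.6 eV at B3LYP-D3(BJ)/def2-SVP and the LUMO of partner B at -1.1 eV at B3LYP-D3(BJ)/def2-SVP. The gap from the HOMO of partner B to the LUMO of partner A at B3LYP-D3(BJ)/def2-SVP, 4.9 eV, is smaller than the gap from the HOMO of partner A to the LUMO of partner B at B3LYP-D3(BJ)/def2-SVP, 6.1 eV.

What remains is the energy of the step. Energies are given in electronic energy at ωB97M-V/def2-TZVP//B3LYP-D3(BJ)/def2-SVP in the gas phase and a barrier is counted from the separated molecules, unless something else is named. One cost at the saddle point is 27.9 kcal/mol of electronic energy to distort partner A into its transition-state shape at B3LYP-D3(BJ)/def2-SVP in the gas phase. The other cost is 17.3 kcal/mol of electronic energy to distort partner B into its transition-state shape at B3LYP-D3(BJ)/def2-SVP in the gas phase. Against these stands an electronic interaction energy of -29.3 kcal/mol between the two distorted partners at the transition state at B3LYP-D3(BJ)/def2-SVP in the gas phase. The step as a whole carries a reaction energy of -29.6 kcal/mol at ωB97M-V/def2-TZVP//B3LYP-D3(BJ)/def2-SVP in the gas phase, in electronic energy, between the separate, relaxed molecules of the two sides. For the barrier itself, level after level on the same structures (the saddle point and the minima on both sides, from B3LYP-D3(BJ)/def2-SVP), the barrier in electronic energy above the separated molecules in the gas phase reads 15.8 kcal/mol at B3LYP-D3(BJ)/def2-SVP, 26.4 kcal/mol at B3LYP/6-31G(d), 15.4 kcal/mol at B3LYP-D3(BJ)/6-31G(d), 20.0 kcal/mol at PBE0-D3(BJ)/def2-TZVP and 23.4 kcal/mol at ωB97M-V/def2-TZVP. The blind forecast of 26.0 kcal/mol for the barrier in electronic energy above the separated molecules at ωB97M-V/def2-TZVP//B3LYP-D3(BJ)/def2-SVP in the gas phase turned out 2.6 kcal/mol too high.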